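`C[Si](C)(C)[C@H:4]([CH:9]=[CH2:5])[O:2][C:7](C)=[CH2:1]`

Notes to self on what "the barrier" means for this rearrangement. Bonds to be made and broken: C1-C5 forms and O2-C4 breaks. Around them the drawn structures reshuffle. C7-O2 rises to a double bond, and C4-C9 rises to a double bond. C1-C7 drops to a single bond, and C9-C5 drops to a single bond. The starting material is `C[Si](C)(C)[C@H:4]([CH:9]=[CH2:5])[O:2][C:7](C)=[CH2:1]`, with the trimethylsilyl group on C4, and it ends as the ketone `C[Si](C)(C)/[CH:4]=[CH:9]\[CH2:5][CH2:1][C:7](C)=[O:2]`. At the transition state the reacting atoms form a ring of six atoms, a chair.

There is one saddle point here. How high is it, and counted from where? How does the figure depend on the kind of energy that is quoted?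

Convention before any figure: barriers are counted from the reactant at its lowest located minimum; unless something else is named they are given in electronic energy, in the gas phase, at ωB97M-V/def2-TZVP//B3LYP-D3(BJ)/def2-SVP. In that convention the calculation finds a 33.9 kcal/mol barrier in electronic energy above the reactant at its lowest located minimum at ωB97M-V/def2-TZVP//B3LYP-D3(BJ)/def2-SVP in the gas phase.

Now the kinds of energy, one rung at a time. With the vibrational ground level included, I get a 33.3 kcal/mol barrier in electronic energy with zero-point energy above the reactant at its lowest located minimum at ωB97M-V/def2-TZVP//B3LYP-D3(BJ)/def2-SVP in the gas phase. On the correction itself, going from electronic energy to electronic energy with zero-point energy at B3LYP-D3(BJ)/def2-SVP in the gas phase moves the barrier, counted from the reactant at its lowest located minimum, by 0.6 kcal/mol, which counts as about the same. The thermal terms come next, and going from electronic energy to enthalpy at B3LYP-D3(BJ)/def2-SVP in the gas phase lowers the barrier, counted from the reactant at its lowest located minimum, by 1.1 kcal/mol. The quoted value then becomes a 32.8 kcal/mol barrier in enthalpy above the reactant at its lowest located minimum at ωB97M-V/def2-TZVP//B3LYP-D3(BJ)/def2-SVP in the gas phase. The following rung is a 34.7 kcal/mol barrier in free energy (harmonic, 1 atm) above the reactant at its lowest located minimum at ωB97M-V/def2-TZVP//B3LYP-D3(BJ)/def2-SVP in the gas phase. For that rung, going from electronic energy to free energy (harmonic, 1 atm) at B3LYP-D3(BJ)/def2-SVP in the gas phase moves the barrier, counted from the reactant at its lowest located minimum, by 0.8 kcal/mol, which counts as about the same. What does the handling of the soft vibrations do? With them treated differently the computed value is a 34.2 kcal/mol barrier in free energy (low modes after Grimme, 1 atm) above the reactant at its lowest located minimum at ωB97M-V/def2-TZVP//B3LYP-D3(BJ)/def2-SVP in the gas phase.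

Starting point of the count. The path that leads back from the saddle point ends in a minimum of its own, and that is a second legitimate zero. The same saddle point then carries a 29.6 kcal/mol barrier in electronic energy above the minimum at the reactant end of the path at ωB97M-V/def2-TZVP//B3LYP-D3(BJ)/def2-SVP in the gas phase. Reminder for later: whenever I quote one of these, I write the zero next to it.

Last item, the standard state. For a free energy of dissolved species the standard state is a fixed reference concentration of each solute, taken as one mole per litre, in place of the reference pressure used for a gas. How does that change of reference show up for a step in which one molecule turns into one molecule? With both the soft-mode treatment and the concentration reference in place, the entry for my summary is a 34.2 kcal/mol barrier in free energy (low modes after Grimme, 1 M) above the reactant at its lowest located minimum at ωB97M-V/def2-TZVP//B3LYP-D3(BJ)/def2-SVP in the gas phase.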